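Start with what the forecaster could see, and what it could not. You get the same view, the reaction as drawn: `[CH:4]#[N+:5][NH-:9].Clc1cccc(C[C:3]#[CH:6])c1>>Clc1cccc(C[c:3]2[cH:4][n:5][nH:9][cH:6]2)c1`. The forecaster saw these structures and the bonds that change, and it saw no number from the calculation. The step drawn here, read from left to right, is a 1,3-dipolar cycloaddition of a nitrile imine to an alkyne. To keep the two molecules apart, partner A is `[CH:4]#[N+:5][NH-:9]`, which bears C4, N5 and N9, and partner B is `[CH:6]#[C:3]Cc1cccc(Cl)c1`, which bears C3 and C6.

What can you read off the drawing? In partner A, C4 is triple-bonded to N5, which carries a formal positive charge. N5 is joined to N9, which carries a formal negative charge. In partner B, C3 and C6 share a triple bond. C3 carries the chlorobenzyl group through its methylene end, and C6 carries a hydrogen. Two bonds form: C4 bonds to C3, and N9 bonds to C6. The product carries a five-membered ring with two neighbouring nitrogens.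

What would somebody make of this with no computer at hand? The forecaster reasoned that two pi bonds would be traded for two sigma bonds. It concluded that the step should be strongly exothermic. The transition state should therefore come early, with both forming bonds still long. The forecaster judged C4 to be the more nucleophilic end of partner A. That end would normally be expected to seek the unsubstituted carbon. Its path to the substituted C3 should raise the barrier and hold C4-C3 somewhat longer than otherwise. The forecaster expected C4-C3 to be a little shorter than N9-C6 all the same.

Now open the calculation, and begin with the geometry. It locates a saddle point with a single imaginary frequency of 420i cm-1 and a C4-C3 distance of 2.32 Å at the transition state. The forecast of 2.28 Å for C4-C3 is 0.04 Å shorter than the calculated value and counts as a hit. On the nitrogen side, the same structure has an N9-C6 distance of 2.38 Å. The forecast of 2.38 Å for N9-C6 is exactly the calculated value and counts as a hit. For scale, compare a C4-C3 distance of 1.42 Å at the product end of the path and an N9-C6 distance of 1.36 Å.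

How far have the bonds come? Fix your terms for that question: by bond order is meant the Wiberg bond order in the IAO basis, by charge the IAO charge, at B3LYP-D3(BJ)/def2-SVP. A look at the forming bonds gives C4-C3 with a bond order of 0.24 at the transition state and N9-C6 with a bond order of 0.22. Inside the two partners, the same structure has N5-N9 with a bond order of 1.49, C4-N5 with a bond order of 2.13 and C3-C6 with a bond order of 2.62. On average the two forming bonds stand at 17% of their change in bond order. The blind forecast that the transition state would be early holds: the transition state is early. C4-C3 and N9-C6 are about equally far along at the transition state, and the path runs in one stage.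

Now for the energies, with one convention to settle: unless something else is named, an energy here is an electronic energy with zero-point energy at ωB97M-V/def2-TZVP on geometries from B3LYP-D3(BJ)/def2-SVP in the gas phase and a barrier is counted from the separated molecules. How far apart do the two ends of the step lie? The calculation reports a -103.1 kcal/mol reaction energy in electronic energy with zero-point energy between the separate, relaxed molecules of the two sides at ωB97M-V/def2-TZVP//B3LYP-D3(BJ)/def2-SVP in the gas phase.

Where do the frontier orbitals of the two molecules sit? Partner A has the HOMO of partner A at -6.5 eV at B3LYP-D3(BJ)/def2-SVP, and you will find the LUMO of partner A at -0.7 eV at B3LYP-D3(BJ)/def2-SVP. Which pairing is the narrower one? The gap from the HOMO of partner B to the LUMO of partner A at B3LYP-D3(BJ)/def2-SVP, 6.1 eV, is larger than the gap from the HOMO of partner A to the LUMO of partner B at B3LYP-D3(BJ)/def2-SVP, 5.8 eV.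

What does it cost to bend each molecule into place? The electronic distortion energy of partner B at B3LYP-D3(BJ)/def2-SVP in the gas phase, 6.5 kcal/mol, is smaller than that of partner A, 11.1 kcal/mol. And what do the two bent molecules get back from each other? Between them the calculation finds an electronic interaction energy of -12.0 kcal/mol between the two distorted partners at the transition state at B3LYP-D3(BJ)/def2-SVP in the gas phase.

That leaves the question you have been waiting for: how high is the climb? One answer is a barrier of 5.7 kcal/mol in electronic energy above the separated molecules at B3LYP-D3(BJ)/def2-SVP in the gas phase. The answer to carry away from this case is a barrier of 9.9 kcal/mol in electronic energy with zero-point energy above the separated molecules at ωB97M-V/def2-TZVP//B3LYP-D3(BJ)/def2-SVP in the gas phase. The blind forecast of 13.0 kcal/mol for the barrier in electronic energy with zero-point energy above the separated molecules at ωB97M-V/def2-TZVP//B3LYP-D3(BJ)/def2-SVP in the gas phase lies 3.1 kcal/mol over the calculated value.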